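Start with the drawing: `c1c[c:8]([N:7]=[N+:6]=[N-:3])[n:9]cc1C1CC1>>c1c[c:8]2[n:7][n:6][n:3][n:9]2cc1C1CC1`. The azide group stands on C8, with N7 bonded to the ring, N6 in the middle and N3 at the end. N9, the ring nitrogen, is the neighbour of C8 in the six-membered ring. A cyclopropyl group stands on a ring carbon, with one further ring carbon between it and N9. N3 and N9 are unbonded in the reactant and joined in the product: N9-N3 forms in this step. The product as drawn has a five-membered ring fused to the six-membered one.

The step drawn here, read from left to right, is an azide-tetrazole ring closure.

What does a sceptic need to know here? How high is the saddle point between these two minima, and how much does that figure depend on the level that delivers it? And on which side of zero does the product stand against the reactant? The geometries come first: the saddle point and the minima on both sides were optimised at B3LYP-D3(BJ)/def2-SVP, and each further level is a single point on those geometries. What follows is electronic energy at B3LYP-D3(BJ)/def2-SVP in the gas phase wherever nothing else is named, with each barrier counted from the reactant at its lowest located minimum.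

The calculation gives a barrier of 21.1 kcal/mol in electronic energy above the reactant at its lowest located minimum at B3LYP-D3(BJ)/def2-SVP in the gas phase. Does a change of basis set alone move that number? The single point with the same functional on a second basis set yields a barrier of 18.2 kcal/mol in electronic energy above the reactant at its lowest located minimum at B3LYP-D3(BJ)/6-31G(d)//B3LYP-D3(BJ)/def2-SVP in the gas phase. Now keep that second basis set and take a second functional: what then? This single point comes to a barrier of 21.7 kcal/mol in electronic energy above the reactant at its lowest located minimum at M06-2X/6-31G(d)//B3LYP-D3(BJ)/def2-SVP in the gas phase. What of a third functional on a third basis set? That pair brings a barrier of 20.5 kcal/mol in electronic energy above the reactant at its lowest located minimum at PBE0-D3(BJ)/def2-TZVP//B3LYP-D3(BJ)/def2-SVP in the gas phase. And a fourth pair, with functional and basis set both new to this step? Here the answer is a barrier of 21.4 kcal/mol in electronic energy above the reactant at its lowest located minimum at ωB97X-D/6-311+G(d,p)//B3LYP-D3(BJ)/def2-SVP in the gas phase.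

Now the other end of the step: where does the product stand against the reactant? The balance starts from a reaction energy of 1.0 kcal/mol in electronic energy between the separate, relaxed molecules of the two sides at B3LYP-D3(BJ)/def2-SVP in the gas phase. The two single points on the second basis set bring a reaction energy of -2.4 kcal/mol in electronic energy between the separate, relaxed molecules of the two sides at B3LYP-D3(BJ)/6-31G(d)//B3LYP-D3(BJ)/def2-SVP in the gas phase and a reaction energy of -5.4 kcal/mol in electronic energy between the separate, relaxed molecules of the two sides at M06-2X/6-31G(d)//B3LYP-D3(BJ)/def2-SVP in the gas phase. The remaining two pairs bring a reaction energy of -4.8 kcal/mol in electronic energy between the separate, relaxed molecules of the two sides at PBE0-D3(BJ)/def2-TZVP//B3LYP-D3(BJ)/def2-SVP in the gas phase and a reaction energy of -3.8 kcal/mol in electronic energy between the separate, relaxed molecules of the two sides at ωB97X-D/6-311+G(d,p)//B3LYP-D3(BJ)/def2-SVP in the gas phase.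

One question remains: how many kilocalories separate each barrier from the one on which the geometries were found? Taking the levels in the same order, set against B3LYP-D3(BJ)/def2-SVP, B3LYP-D3(BJ)/6-31G(d)//B3LYP-D3(BJ)/def2-SVP lowers the barrier, counted from the reactant at its lowest located minimum, by 2.8 kcal/mol, both in electronic energy in the gas phase. For the second functional, set against B3LYP-D3(BJ)/def2-SVP, M06-2X/6-31G(d)//B3LYP-D3(BJ)/def2-SVP moves the barrier, counted from the reactant at its lowest located minimum, by 0.6 kcal/mol, which counts as about the same, both in electronic energy in the gas phase. For the third, set against B3LYP-D3(BJ)/def2-SVP, PBE0-D3(BJ)/def2-TZVP//B3LYP-D3(BJ)/def2-SVP moves the barrier, counted from the reactant at its lowest located minimum, by 0.6 kcal/mol, which counts as about the same, both in electronic energy in the gas phase. And for the fourth, set against B3LYP-D3(BJ)/def2-SVP, ωB97X-D/6-311+G(d,p)//B3LYP-D3(BJ)/def2-SVP moves the barrier, counted from the reactant at its lowest located minimum, by 0.3 kcal/mol, which counts as about the same, both in electronic energy in the gas phase.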